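Drawn out, the reaction is `CC(=O)/[CH:4]=[CH:9]/[CH2:8][SiH3:6]>>CC(=O)[C@H:4]([CH:9]=[CH2:8])[SiH3:6]`. C4 carries one hydrogen and an acetyl group, whose carbonyl carbon stands right next to it and bears a methyl group. C4 is joined to C9 by a trans double bond, and C9 carries one hydrogen. On the far side of C9 sits C8, a methylene carbon that carries the silyl group, and the silicon of that group, Si6, bears three hydrogens. The starting material is an open-chain ketone, with silicon at one end of the three-carbon stretch C4, C9, C8 and the acetyl group at the other. In one step, silicon moves across that stretch: the Si6-C8 bond breaks and the Si6-C4 bond forms. C8-C9 rises to a double bond, and C9-C4 drops to a single bond. In the product, C4 is a stereocentre bearing silicon, the acetyl group, hydrogen and a vinyl group, and C8 is the methylene end of that vinyl group. For this reaction's class there is a card (a summary in numbers, counted over reactions of one class), made from 33 reactions that we computed ourselves; as drawn, each is a 1,3-silyl shift of an allylsilane; these reactions all start from an (E)- or (Z)-3-substituted allylsilane with three hydrogens on silicon, an (E)-3-substituted allyldimethylsilane, or an (E)-crotylsilane with two hydrogens and an aryl or tert-butyl group on silicon. The level is ωB97M-V/def2-TZVP//B3LYP-D3(BJ)/def2-SVP in the gas phase, the energies are electronic, and a barrier counts from the minimum at the reactant end of the path. The card's median barrier is 47.1 kcal/mol, and eight of ten of its barriers lie between 45.4 kcal/mol and 49.9 kcal/mol. As an estimate for a member left out, the median of the others has a mean absolute error of 1.8 kcal/mol; for 76% of the members it lies within two kcal/mol. Without this reaction in the count the card's median, its estimate, is 47.2 kcal/mol. Computed for this reaction itself, the barrier is 41.8 kcal/mol. The range of eight in ten of the card's barriers has this one under its lower end. The estimate missed by 5.4 kcal/mol, too high; that is larger than the card's mean error of 1.8 kcal/mol. At the saddle point, in eight of ten of the card's reactions Si6-C4 measures between 2.29 Å and 2.40 Å; the card's estimate is 2.36 Å, the calculated length 2.36 Å; in eight of ten of the card's reactions Si6-C8 measures between 2.33 Å and 2.49 Å; the card's estimate is 2.37 Å, the calculated length 2.43 Å.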